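`C[SiH:4](C)[O:7]/[CH:6]=[CH:1]\[CH:2]=[N:8]\c1ccncc1`

What changes in this silyl shift from O7 to N8 when the phenyl ring on N8 is swapped for a 4-pyridyl ring?

Let us start with the drawings. The 4-pyridyl reactant is `C[SiH:4](C)[O:7]/[CH:6]=[CH:1]\[CH:2]=[N:8]\c1ccncc1`, and the phenyl reactant is `C[SiH:4](C)[O:7]/[CH:6]=[CH:1]\[CH:2]=[N:8]\c1ccccc1`. In both, Si4 carries two methyl groups and one hydrogen and sits on O7, and the chain C6, C1, C2 runs from O7 to N8. The group that varies stands directly on N8, one end of the new bond N8-Si4, while O7-Si4 breaks. Along the chain, C6-O7 rises to a double bond, C2-C1 rises to a double bond, N8-C2 drops to a single bond and C1-C6 drops to a single bond. The two rings differ in one atom: the 4-pyridyl ring has a nitrogen opposite its bond to N8, where the phenyl ring has a carbon.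

From the structures alone, the forecaster reasoned that the 4-pyridyl ring would draw electron density out of N8. It expected N8 to be a weaker donor toward Si4, and it judged that this loss would outweigh any offset from the ring. The 4-pyridyl member should then have the higher barrier, with the phenyl member at the lower one. The forecaster reasoned that the ring nitrogen acted on N8 from a distance through one ring, so the gap should be modest.

Energies are given in electronic energy at ωB97M-V/def2-TZVP//B3LYP-D3(BJ)/def2-SVP in the gas phase, unless something else is named, and a barrier is counted from the reactant at its lowest located minimum. The blind forecast that the phenyl member would have the lower barrier holds: the barrier in electronic energy above the reactant at its lowest located minimum at ωB97M-V/def2-TZVP//B3LYP-D3(BJ)/def2-SVP in the gas phase for the phenyl member, 6.5 kcal/mol, is lower than that for the 4-pyridyl member, 7.6 kcal/mol. As for the size of that gap, the blind forecast of 1.5 kcal/mol for the gap by which the phenyl member would lie below the other, both barriers taken in electronic energy above the reactant at its lowest located minimum at ωB97M-V/def2-TZVP//B3LYP-D3(BJ)/def2-SVP in the gas phase, came out 0.4 kcal/mol too large, which counts as a hit. For the pair, the barrier in electronic energy above the reactant at its lowest located minimum at ωB97M-V/def2-TZVP//B3LYP-D3(BJ)/def2-SVP in the gas phase of the 4-pyridyl member lies 1.1 kcal/mol above that of the phenyl member.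

Now the transition state of each member. By bond order is meant the Wiberg bond order in the IAO basis, by charge the IAO charge, at B3LYP-D3(BJ)/def2-SVP. The varied ring stands on N8, and the bond to ask about next is N8-Si4, then O7-Si4. The two members are about the same in the N8-Si4 distance, the O7-Si4 distance, the charge on N8, the charge on O7 and the charge on Si4, all at the transition state. Within each member, the two bonds can be set against each other. N8-Si4 is further along than O7-Si4 at the transition state of the 4-pyridyl member. The phenyl member comes next: at the transition state of the phenyl member, N8-Si4 is further along than O7-Si4. Along the path, the transition state is central in both members.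

The step ends with Si4 on N8, as in `C[SiH](C)N(/C=C\C=O)c1ccncc1` and `C[SiH](C)N(/C=C\C=O)c1ccccc1`. For this end of the step, the reaction energy in electronic energy between the separate, relaxed molecules of the two sides at ωB97M-V/def2-TZVP//B3LYP-D3(BJ)/def2-SVP in the gas phase for the phenyl member, 2.3 kcal/mol, and that for the 4-pyridyl member, 3.3 kcal/mol, are about the same. One last pair of barriers closes the comparison: the barrier in electronic energy above the reactant at its lowest located minimum at B3LYP-D3(BJ)/def2-SVP in the gas phase for the 4-pyridyl member, 8.1 kcal/mol, is higher than that for the phenyl member, 7.0 kcal/mol.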